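Bonds to make in `C[N-:1][N+:8]#[C:2]c1c(F)c(F)c(F)c(F)c1F.CN(C)[C:6]#[N:7]>>CN(C)[c:6]1[n:1](C)[n:8][c:2](-c2c(F)c(F)c(F)c(F)c2F)[n:7]1`: C2-N7 and N1-C6; none breaks outright. As drawn, from left to right, this step is a 1,3-dipolar cycloaddition of a nitrile imine to a cyano group. The left-hand molecule is built on the chain of N1, N8 and C2. N1 carries a methyl group and the formal minus charge, N8 carries the formal plus charge and no substituent, and C2, triple-bonded to N8, carries a pentafluorophenyl ring. The right-hand molecule is dimethylcyanamide: C6 holds a dimethylamino group and a triple bond to N7, and N7 has no other neighbour. Pairing the ends: C2, the carbon end of the chain, bonds to N7, and N1, its nitrogen end, bonds to C6, so each new bond joins a carbon to a nitrogen. Neighbour counts as drawn: C2, C6 and N1 each go from two to three, and N7 from one to two. C2-N8 and N7-C6, both triple on the left of the arrow, are ring bonds on the right. The product is a triazole, a five-membered ring of three nitrogens and two carbons with no formal charge. In it C2, with its pentafluorophenyl ring, stands between N8 and N7, the two nitrogens with no substituent, and the methyl group and the dimethylamino group lie on neighbouring ring atoms. The zero of every barrier is the separated molecules; every barrier here is an electronic energy at B3LYP-D3(BJ)/def2-SVP; a solvent model enters by single points alone, on the geometries optimised in the gas phase. In the gas phase this step's barrier is 4.2 kcal/mol; in a conductor-like polarizable continuum model of acetonitrile it is 9.0 kcal/mol: a change of +4.8 kcal/mol. Looking at all 48 counted steps of this class, eight of ten shifts lie from +2.2 kcal/mol to +4.7 kcal/mol, around a median of +3.7 kcal/mol; this step, itself not counted, lies above that span. As for a further step of this class, add 3.7 kcal/mol to the value in the gas phase, and the result estimates that step's barrier in the conductor-like model of acetonitrile, plus or minus 1.5 kcal/mol, the span's greatest distance from the median; such a margin leaves the continuum model's own error aside. Carried out on this step, the rule gives 4.2 kcal/mol plus 3.7 kcal/mol, that is 7.9 kcal/mol, while the conductor-like model of acetonitrile gives 9.0 kcal/mol; the gap, 1.1 kcal/mol, lies inside the margin; had nothing been added, 4.8 kcal/mol would lie between the two; the margin goes by the span's longer side, so a step past the end that lies nearer the median may still be inside it.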